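`FC[C:5][F:8].CC[SiH3:4]`

Two groups sit on the reacting carbon C5 of the carbene `FC[C:5][F:8]`: the fluorine F8 and a fluoromethyl group, which puts a second fluorine on the next carbon along. The partner is ethylsilane, `CC[SiH3:4]`, with an ethyl group and three hydrogens on the reacting silicon Si4; H4 is the hydrogen that takes part. The right side holds one molecule, `CC[SiH2:4][C@@H:5](CF)[F:8]`. As drawn, from left to right, this step is an insertion of a singlet carbene into the Si-H bond of a hydrosilane. As drawn, C5 has two bonds in the carbene and four in the product. Two bonds are new on the product side, C5-Si4 and C5-H4, and both end at the former carbene carbon. The Si4-H4 bond is gone. Si4 bears two hydrogens in the product. C5 there carries four different groups and is drawn as a stereocentre with one defined configuration. In this class two molecules become one; the level is B3LYP-D3(BJ)/def2-SVP in the gas phase, for geometries and harmonic frequencies too; a reaction energy here is the product side's energy less the reactant side's, taken between the separate, relaxed molecules of the two sides. This step's reaction energy is -85.6 kcal/mol in electronic energy and -80.1 kcal/mol with zero-point energy: a correction of +5.5 kcal/mol. The correction is a change in zero-point energy, the energy that every vibration keeps even at absolute zero: where two molecules join, part of their translation and rotation turns into new vibrations, which add to the product side's zero-point energy. Over 22,029 computed steps of every class in which two molecules become one (up to 28 non-hydrogen atoms), the corrections have their median at +4.5 kcal/mol; +3.4 kcal/mol to +5.6 kcal/mol holds four in five; where no class is known, add 4.5 kcal/mol to the electronic reaction energy and keep a margin of 1.1 kcal/mol. That margin comes from the classes counted, most of them cycloadditions, and holds less often outside them. Among 39 counted steps of this class the median correction is +5.0 kcal/mol; +4.4 kcal/mol to +5.6 kcal/mol holds four in five; this step's own correction lies inside that range. The finer rule puts the reaction energy with zero-point energy of a further step of the class at its electronic reaction energy plus 5.0 kcal/mol, margin 0.6 kcal/mol, that range's farthest reach from its median; what the margin covers is the correction's spread, not the error of a reaction energy. For this step the count of molecules alone leads to -81.1 kcal/mol, the calculation to -80.1 kcal/mol: a gap of 1.0 kcal/mol, inside the count's margin of 1.1 kcal/mol. With the class's median instead, -85.6 kcal/mol plus 5.0 kcal/mol makes -80.6 kcal/mol, 0.5 kcal/mol away from the computed -80.1 kcal/mol, inside the class's margin of 0.6 kcal/mol; on this step the class's rule is the closer of the two.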